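What can anyone know about this step before a single calculation has been done? The forecaster had the structures, the bonds that change, the level and the medium. It had no energy, no length and no bond order from the calculation. The step it looked at is `C[C:4]1=[CH:8][C:5](=O)[C@:7]1(C)OC(F)(F)F>>C/[C:4]([CH:8]=[C:5]=O)=[C:7](\C)OC(F)(F)F`. As drawn, from left to right, this step is an electrocyclic ring opening of a cyclobutenone to a vinylketene.

Start with what the drawing settles. The reactant has a four-membered ring. C4, C8, C5 and C7 make up that ring, and C4 and C8 share its double bond. C5 carries the carbonyl oxygen, C4 carries a methyl group, and C7 carries a methyl group and a trifluoromethoxy group. Going from left to right, C5-C7 breaks, C4-C7 rises to a double bond, C5-C8 rises to a double bond and C8-C4 drops to a single bond. Nothing is added to the molecule and nothing leaves it.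

What could be inferred from that alone? The forecaster reasoned that the barrier would come mainly from twisting the substituents on C7, which it mistakenly pictured as turning out of the ring plane; they start above and below that plane and turn toward it as the ring opens. It inferred from the drawn product that the trifluoromethoxy group would have to rotate inward and the methyl group outward. It reasoned that the inward turn would carry a penalty, since it would bring that group toward the ketene arm. It argued that the trifluoromethyl group would blunt the donation from the oxygen, so the penalty would be moderate. The forecaster concluded that the barrier would sit somewhat above that of a simple alkyl-substituted cyclobutenone. It expected the breaking bond to stretch well past a normal single bond and to stop short of being severed. The forecaster judged that the substituents on C7 would be part of the way through their rotation at the transition state, and that the saddle point would therefore sit central between reactant and product.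

The first thing to establish is how many hurdles there are. The path runs in one stage, and the saddle point has a single imaginary frequency of 525i cm-1.

Next, how long is the breaking bond at that point? The optimised structures have C5-C7 at 1.57 Å at the reactant end of the path and C5-C7 at 2.17 Å at the transition state. The forecast of 2.12 Å for C5-C7 came out 0.05 Å too short, which counts as a hit.

A length alone says little about the other three bonds, so the terms for the electronic picture have to be fixed. Bond orders are Wiberg bond orders in the IAO basis and charges are IAO charges, at B3LYP-D3(BJ)/def2-SVP. What do the two atoms of the breaking bond carry? C5 has a charge of 0.37 e on C5 at the reactant end of the path, beside a charge of 0.41 e on C5 at the transition state. C7 has a charge of 0.16 e on C7 at the reactant end of the path, beside a charge of 0.08 e on C7 at the transition state.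

And how far have the bonds travelled? The saddle point shows a bond order of 0.36 for C5-C7, and C5-C7 has made 63% of its change in bond order. The remaining three stand at a bond order of 1.36 for C5-C8, a bond order of 1.30 for C4-C7 and a bond order of 1.37 for C8-C4. On the place of the saddle point along the path: the blind forecast that the transition state would be central does not hold: the saddle point is late.

That leaves the energy, and its terms need fixing too. Energies are given in free energy (low modes after Grimme, 1 atm) at ωB97M-V/def2-TZVP//B3LYP-D3(BJ)/def2-SVP in the gas phase, unless something else is named, and a barrier is counted from the reactant at its lowest located minimum. How do the two ends of the step compare? The balance between them is a reaction energy of -2.0 kcal/mol in free energy (low modes after Grimme, 1 atm) between the separate, relaxed molecules of the two sides at ωB97M-V/def2-TZVP//B3LYP-D3(BJ)/def2-SVP in the gas phase.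

Could a surrounding medium change the climb? Going from the gas phase to a conductor-like polarizable continuum model of toluene at B3LYP-D3(BJ)/def2-SVP, in electronic energy, moves the barrier, counted from the reactant at its lowest located minimum, by 0.7 kcal/mol, which counts as about the same. Going from the gas phase to a conductor-like polarizable continuum model of acetonitrile at B3LYP-D3(BJ)/def2-SVP, in electronic energy, raises the barrier, counted from the reactant at its lowest located minimum, by 1.3 kcal/mol. Going from the gas phase to the SMD (solvation model based on density) continuum model of acetonitrile at B3LYP-D3(BJ)/def2-SVP, in electronic energy, raises the barrier, counted from the reactant at its lowest located minimum, by 1.5 kcal/mol.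

How much of the height depends on the chosen method? On the geometries optimised at B3LYP-D3(BJ)/def2-SVP, the saddle point's and those of the minima on both sides, the barrier in free energy (low modes after Grimme, 1 atm) above the reactant at its lowest located minimum in the gas phase comes to 29.6 kcal/mol at B3LYP-D3(BJ)/def2-SVP, 27.9 kcal/mol at B3LYP-D3(BJ)/def2-TZVP, 30.8 kcal/mol at PBE0-D3(BJ)/def2-TZVP, 33.1 kcal/mol at ωB97X-D/def2-TZVP and 32.6 kcal/mol at ωB97M-V/def2-TZVP. The blind forecast of 31.0 kcal/mol for the barrier in free energy (low modes after Grimme, 1 atm) above the reactant at its lowest located minimum at ωB97M-V/def2-TZVP//B3LYP-D3(BJ)/def2-SVP in the gas phase came out 1.6 kcal/mol too low, which counts as a hit.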